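The bonds to be made and broken stand in the reaction as drawn, `COc1ccc([N:7]=[N+:3]=[N-:5])cc1.C[C:1]#[C:6]Br>>COc1ccc(-[n:7]2[n:3][n:5][c:6](Br)[c:1]2C)cc1`: N7-C1 and N5-C6 form, and no bond is drawn as breaking. As drawn, from left to right, this step is a 1,3-dipolar cycloaddition of an azide to an alkyne.

The azide, `COc1ccc([N:7]=[N+:3]=[N-:5])cc1`, holds a chain of three nitrogen atoms. N7, at the inner end of the chain, is bonded to a carbon of a benzene ring, and that ring carries a methoxy group para to the azide. N3, the middle atom, has a formal positive charge and is joined by double bonds to N7 and N5. N5, the terminal atom, has a formal negative charge and is bonded to N3 alone. The alkyne, `C[C:1]#[C:6]Br`, has C1 and C6 joined by a triple bond; C1 carries a methyl group and C6 a bromine atom. The double bond N3-N5 of the azide and the triple bond C1-C6 of the alkyne each become a bond of the new ring. In the product, `COc1ccc(-[n:7]2[n:3][n:5][c:6](Br)[c:1]2C)cc1`, that ring is a five-membered triazole of three nitrogen and two carbon atoms. N7 now bears the methoxy-substituted benzene ring as well as its two ring bonds, while N3 and N5 bear no substituent.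

In this class two molecules meet at the saddle point; level, geometries and harmonic frequencies: B3LYP-D3(BJ)/def2-SVP, gas phase; both barriers count from the separated molecules. Zero-point energy is what a molecule's vibrations keep at absolute zero; a barrier takes in its change from starting point to saddle point. This step's barrier is 15.8 kcal/mol in electronic energy and 16.4 kcal/mol with zero-point energy: a correction of +0.6 kcal/mol. In the 177 steps counted for this class the median correction is +0.7 kcal/mol, four in five from +0.5 kcal/mol to +0.9 kcal/mol; this step's correction lies inside that range. For a further step of the class: its electronic barrier plus 0.7 kcal/mol, margin 0.2 kcal/mol: enough in at least four of five counted steps. 15.8 kcal/mol plus 0.7 kcal/mol makes 16.5 kcal/mol; computed: 16.4 kcal/mol; the gap, 0.1 kcal/mol, lies inside the margin.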